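`CC(C)/[CH:3]=[S+:6]/[O-:9].c1cc([CH:2]=[CH2:1])cs1>>CC(C)[C@@H:3]1[S:6][O:9][CH2:1][C@H:2]1c1ccsc1`

`CC(C)/[CH:3]=[S+:6]/[O-:9].C1CC1[CH:2]=[CH2:1]>>CC(C)[C@@H:3]1[S:6][O:9][CH2:1][C@H:2]1C1CC1`

The two reactions shown share their class: either one, taken from left to right as drawn, is a 1,3-dipolar cycloaddition of a sulfine (a thiocarbonyl oxide) to an alkene.

In the 3-thienyl member and the cyclopropyl member alike, the left-hand side holds the same sulfine: an isopropyl group on C3, C3 double-bonded to S6, and S6 bonded to O9, with a formal positive charge on S6 and a formal negative charge on O9. Beside it stands an alkene whose methylene end, C1, is double-bonded to C2, and C2 carries one hydrogen and one further group. The right-hand side of each reaction is a single neutral molecule with a ring of five atoms, in the order C3, S6, O9, C1, C2. Two bonds are new there: C3-C2 forms and O9-C1 forms. C3-S6 drops to a single bond, C2-C1 drops to a single bond, and the two formal charges are gone. The one group that is changed is the group on C2: a 3-thienyl ring in the 3-thienyl member, a cyclopropyl ring in the cyclopropyl member. On the left-hand side it sits on C2, an alkene carbon whose bonds change. On the right-hand side it sits on that same atom, now a ring member, which places it on one end of the new C3-C2 bond and next to C1 of the new O9-C1 bond.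

At neither level is a structure relaxed again: reactants and products stand as optimised at B3LYP-D3(BJ)/def2-SVP; one definition serves both members: right-hand side less left-hand side, taken between the separate, relaxed molecules of the two sides; which member has the lower, that is the more negative, reaction energy is said only for differences above 1.0 kcal/mol; neither the kind of energy nor the medium changes: each number is an electronic reaction energy in the gas phase.

Taken at B3LYP-D3(BJ)/def2-SVP, the reaction energy is -41.9 kcal/mol in the 3-thienyl member's case and -43.5 kcal/mol in the cyclopropyl member's; the difference comes to 1.6 kcal/mol, and the lower value belongs to the cyclopropyl member.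

At B3LYP-D3(BJ)/def2-TZVP, -23.7 kcal/mol is computed as the reaction energy of the 3-thienyl member, -25.5 kcal/mol as that of the cyclopropyl member: a difference of 1.8 kcal/mol, and the cyclopropyl member lies lower.

The cyclopropyl member's reaction energy less the 3-thienyl member's equals the energy of an exchange on paper, in which the cyclopropyl member's reaction runs forwards and the 3-thienyl member's backwards.

The shifts from B3LYP-D3(BJ)/def2-SVP to B3LYP-D3(BJ)/def2-TZVP are +18.2 kcal/mol (the 3-thienyl member) and +18.0 kcal/mol (the cyclopropyl member); the difference between the two changes by 0.2 kcal/mol, from -1.6 kcal/mol to -1.8 kcal/mol.

Within the class (480 counted pairs from 376 reactions), the median sizes are 18.3 kcal/mol for the shift of a reaction energy and 0.6 kcal/mol for the change of a difference; in eight pairs out of ten the change stays at 1.5 kcal/mol or less; a lower member can be named at B3LYP-D3(BJ)/def2-SVP in 374 pairs: at B3LYP-D3(BJ)/def2-TZVP the same member is lower in 329, the other in 2, and the call is too close in 43; this pair is part of that count.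

For one more pair from the class, the difference at B3LYP-D3(BJ)/def2-TZVP can be put equal to the one at B3LYP-D3(BJ)/def2-SVP, a rule that is off by 1.5 kcal/mol or less eight times out of ten; the ranking is kept in 329 of 374 ranked pairs; one reaction energy alone shifts by 18.3 kcal/mol in the median, at least double the 0.6 kcal/mol of a difference; agreement between the two settings is counted; the accuracy of either level is a separate matter.

This pair: a change of 0.2 kcal/mol in the difference, within the 1.5 kcal/mol that covers eight pairs in ten; the cyclopropyl member stays the lower member, at B3LYP-D3(BJ)/def2-SVP and at B3LYP-D3(BJ)/def2-TZVP.

How often such an estimate holds was counted on some computed cases of the class; for further cases it may hold less often.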